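As drawn, `CC(C)C[c:6]1[n:9][n:8][cH:2][n:5][n:3]1.C[C:7]#[CH:1]>>CC(C)C[C@@:6]12[N:9]=[N:8][C@@H:2]([N:5]=[N:3]1)[C:7](C)=[CH:1]2`, the reacting carbons of the azine carry an isobutyl group on C6 and a hydrogen on C2, while those of the alkyne carry a methyl group on C7 and a hydrogen on C1. As drawn, from left to right, this step is a Diels-Alder reaction of an azine with an alkyne. The azine is a six-membered ring of four nitrogens and two carbons, running C6, N9, N8, C2, N5, N3, with a pair of adjacent nitrogens on each side between C6 and C2. The alkyne is propyne, with C1-C7 as its triple bond and C1 as its terminal carbon. Two bonds form: C6-C1 joins the isobutyl-bearing ring carbon to the terminal alkyne carbon, and C2-C7 joins the ring carbon that bears hydrogen to the methyl-bearing alkyne carbon. C6-N9, C6-N3, N5-C2 and N8-C2 each drop to a single bond. The product is bicyclic: C6 and C2 are its bridgeheads, linked by three two-atom bridges, and N9-N8, N3-N5 and C1-C7 are each a double bond. The two barriers are taken from the separated molecules; one level serves throughout, B3LYP-D3(BJ)/def2-SVP in the gas phase, for geometries and harmonic frequencies too; in this class two molecules meet at the saddle point. Zero-point energy is what a molecule's vibrations keep at absolute zero; a barrier takes in its change from starting point to saddle point. This step shows 14.1 kcal/mol as electronic barrier and 15.4 kcal/mol with zero-point energy, hence a correction of +1.3 kcal/mol. Counted over 182 of the class's steps, the correction has a median of +1.1 kcal/mol; the middle four fifths reach from +0.8 kcal/mol to +1.5 kcal/mol; the step told here lies inside that range. Once 1.1 kcal/mol was added, the electronic barrier came within the margin, 0.4 kcal/mol, of the barrier with zero-point energy in at least four of five counted steps; estimate a further step likewise. Tried on this step: 14.1 kcal/mol and 1.1 kcal/mol add up to 15.2 kcal/mol; the calculation gives 15.4 kcal/mol: 0.2 kcal/mol off, inside the margin.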